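Where does the azide sit at the saddle point of this step: still held by its old carbon, already held by its new one, or held by both?

The step as drawn is `CC(C)C/[CH:4]=[CH:6]\[CH2:5][N:1]=[N+:2]=[N-:8]>>CC(C)C[C@@H:4]([CH:6]=[CH2:5])[N:8]=[N+:2]=[N-:1]`.

As drawn, from left to right, this step is a [3,3]-sigmatropic shift of an allylic azide (Winstein rearrangement).

Read the left side along the chain. C5 is a methylene carbon that carries the azide through N1, N2 is the central nitrogen, and N8 is the free end of the azide. C5 is joined to C6, and C6 is double-bonded to C4, which carries the isobutyl group. On the right side, N8 is attached to C4, C4 is a stereocentre bearing the isobutyl group, and C5 is the terminal carbon of a vinyl group. So N8-C4 forms and N1-C5 breaks. C5-C6 rises to a double bond and C6-C4 drops to a single bond. C4 carries the isobutyl group and C5 has none, so the two ends of the allyl unit differ. Does that difference show in the two carbon-nitrogen distances at the saddle point? And how far has each bond travelled there?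

The optimised saddle point has N8-C4 at 2.13 Å and N1-C5 at 2.12 Å at the transition state. For comparison, the bond to be broken begins with N1-C5 at 1.48 Å at the reactant end of the path, and the new bond finishes with N8-C4 at 1.50 Å at the product end of the path.

Distances are one measure and bond orders are another. Here, by bond order is meant the Wiberg bond order in the IAO basis, by charge the IAO charge, at B3LYP-D3(BJ)/def2-SVP. N8-C4 stands at 37% of its change in bond order at the transition state, and N1-C5 stands at 63% of its change in bond order. N1-C5 is further along than N8-C4 at the transition state. On average the two forming and breaking bonds stand at 50% of their change in bond order at the transition state, and the saddle point is central. The path runs in one stage.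

What of the bonds that stay in place? Along the carbon frame the transition state has a C5-C6 bond order of 1.49 at the transition state and a C6-C4 bond order of 1.43. Along the azide chain it has an N1-N2 bond order of 1.91 and an N2-N8 bond order of 1.90.

Does charge move at the bond being made? The incoming end of the azide starts as N8 with a charge of -0.20 e at the reactant end of the path and appears as N8 with a charge of -0.31 e at the transition state. The carbon it is joining starts as C4 with a charge of -0.12 e at the reactant end of the path and appears as C4 with a charge of -0.02 e at the transition state.

How high is the climb? The setting, unless another is named: electronic energy, M06-2X/def2-TZVP//B3LYP-D3(BJ)/def2-SVP, the gas phase, with a barrier measured from the minimum at the reactant end of the path. The climb to the saddle point comes out as a 27.6 kcal/mol barrier in electronic energy above the minimum at the reactant end of the path at M06-2X/def2-TZVP//B3LYP-D3(BJ)/def2-SVP in the gas phase.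

Where does the step end? In the calculation, the step closes with a 2.5 kcal/mol reaction energy in electronic energy between the minima at the two ends of the path at M06-2X/def2-TZVP//B3LYP-D3(BJ)/def2-SVP in the gas phase.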